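A: We begin at the reactant end of the path, with every bond as drawn on the left: `C[Si-:3](C)[S@H+:6]CCC1CCC1>>C[SiH:3](C)[S:6]CCC1CCC1`.
B: The step drawn here, read from left to right, is a shift of a hydrogen from sulfur to silicon in the Lewis adduct of a silylene with a single thiol molecule, the second half of the insertion into the S-H bond, computed in the gas phase.
A: Take the left side atom by atom. Si3 holds two methyl groups and S6, three bonds in all, and it carries the formal negative charge. S6 holds Si3, H6 and a two-carbon chain that ends in a four-membered ring, and it carries the formal positive charge.
B: And the right side of the arrow?
A: There Si3 holds four bonds, with the former H6 as the new one, and S6 holds two, to Si3 and to the chain. Neither atom bears a formal charge.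
B: So which bonds change in the drawing?
A: Si3-H6 forms and S6-H6 breaks. H6 is the one atom that changes partners. Si3 and S6 are joined by a single bond on both sides, and the methyl groups, the chain and the ring are drawn alike on both sides.
B: Then we follow H6 from S6 to Si3. On what terms do we read the energies and the bonds?
A: Unless the sentence names something else, read every energy as electronic energy at B3LYP-D3(BJ)/def2-SVP in the gas phase and every barrier as measured from the minimum at the reactant end of the path. The bond orders are of Wiberg's kind, in the IAO basis.
B: Where does the transition state lie?
A: 61% of the stretch of the path in which the bonds change lies before the transition state.
B: What do Si3-H6 and S6-H6 look like at that place?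
A: The point at 61% of the stretch of the path in which the bonds change has an electronic energy at B3LYP-D3(BJ)/def2-SVP in the gas phase of 9.1 kcal/mol above the minimum at the reactant end of the path, with 1.70 Å for Si3-H6 (bond order 0.49), 1.60 Å for S6-H6 (0.47).
B: How high is the climb to it?
A: The climb comes out as a 9.1 kcal/mol barrier at B3LYP-D3(BJ)/def2-SVP in the gas phase, in electronic energy, above the minimum at the reactant end of the path. Beside it stands a 12.5 kcal/mol barrier at ωB97M-V/def2-TZVP//B3LYP-D3(BJ)/def2-SVP in the gas phase, in electronic energy, above the minimum at the reactant end of the path.
B: And in terms of bond order, how does the transition state rate?
A: At the transition state the two forming and breaking bonds stand, on average, at 55% of their change in bond order; under 40% counts as early and over 60% as late, so it is central; the per cent of the stretch measures something else, the place on the way. Along the path the bonds change in one stage.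
B: Now the far side of the barrier. What has become of H6 there, between Si3 and S6?
A: The point at 94% of the stretch of the path in which the bonds change has an electronic energy at B3LYP-D3(BJ)/def2-SVP in the gas phase of 2.8 kcal/mol above the minimum at the reactant end of the path, with 1.52 Å for Si3-H6 (bond order 0.82), 1.99 Å for S6-H6 (0.13).
B: From the point at 94% of that stretch the energy has 56.3 kcal/mol yet to fall to the minimum at the product end of the path.
A: The step as a whole has a reaction energy of -53.5 kcal/mol at B3LYP-D3(BJ)/def2-SVP in the gas phase, in electronic energy, between the minima at the two ends of the path.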